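Take the step as drawn: `c12c(c(c[n:8]c1)F)C[C@@](C)(c1cc(NC(=O)C#CC)ccc1F)N=C2N.[CH2:9](C=C)[Br:2]>>Fc1c(cc(NC(=O)C#CC)cc1)[C@]1(N=C(N)c2c(c(c[n+:8]([CH2:9]C=C)c2)F)C1)C.[Br-:2]`. N8 is the ring nitrogen of the substrate, and both ring carbons beside it carry hydrogen. A fluorine stands on the same ring, and an amidine carbon is attached to it as well. In the allyl bromide, C9 is a methylene carbon that holds Br2 and stands next to the carbon-carbon double bond. N8-C9 forms and C9-Br2 breaks. In the product N8 carries the allyl group and a formal positive charge, and bromide stands apart as the anion. Two neutral reactants thus give a cation and an anion.

The step is an SN2 attack on an alkyl halide by a pyridine-type ring nitrogen.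

The forecaster reasoned that this separation of charge would be paid for almost entirely at the transition state. It expected the neighbouring double bond to lower the barrier somewhat, and it expected bromide to be a decent leaving group. The forecaster thought the ring fluorine would weaken N8 and work against that help. The forecaster expected C9-Br2 to stretch beyond its normal length and N8-C9 to remain longer than the final bond. It thought the allyl group should allow slightly long values for both.

Now the geometry. In the reactant the allyl bromide shows C9-Br2 at 1.96 Å at the start of the path, and the product shows N8-C9 measuring 1.48 Å at the product end. The optimised saddle point has N8-C9 of length 1.90 Å and C9-Br2 at 2.60 Å at the saddle. The guess of 2.05 Å for N8-C9 came out 0.15 Å too long. For the bond to bromine, the forecast of 2.50 Å for C9-Br2 ended up 0.10 Å too short.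

How far have the two bonds changed in that one picture? GFN2-xTB yielded charges and Wiberg bond orders. The transition state carries a bond order of 0.39 for N8-C9 in the transition structure, beside a bond order of 0.40 for C9-Br2.

Which partner gives electrons? The substrate has given up charge at the transition state, and the allyl bromide has taken up charge at the transition state.

That leaves the question of height. OrbMol v2 (a neural network potential) gave both geometries and energies. The measure is gas-phase electronic energy, from the complex of the two partners, where nothing else is named. For this step the calculation arrives at a barrier that comes to 31.1 kcal/mol. The blind forecast of 23.0 kcal/mol for the barrier ended up 8.1 kcal/mol too low. The barrier is that of a single initial conformer. The potential mimics ωB97M-V with def2-TZVPD.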